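`C[c:2]1[n:1][n:6][cH:4][n:10][n:7]1.C[Si](C)(C)[C:3]#[CH:11]`

A methyl group sits on C2 and a hydrogen on C4 of `C[c:2]1[n:1][n:6][cH:4][n:10][n:7]1`. Its six-membered ring holds two carbons and four nitrogens: N1 and N6 link C2 to C4 on one side, N7 and N10 on the other. A trimethylsilyl group sits on C3 and a hydrogen on C11 of the alkyne `C[Si](C)(C)[C:3]#[CH:11]`.

The reaction as drawn is `C[c:2]1[n:1][n:6][cH:4][n:10][n:7]1.C[Si](C)(C)[C:3]#[CH:11]>>C[Si](C)(C)[C:3]1=[CH:11][C@@H:4]2[N:6]=[N:1][C@@:2]1(C)[N:7]=[N:10]2`.

As drawn, from left to right, this step is a Diels-Alder reaction of an azine with an alkyne.

Which bonds are new? Two bonds form: C2-C3 joins the ring carbon bearing the methyl group to the alkyne carbon bearing the silyl group, and C4-C11 joins the two carbons that bear hydrogen.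

What becomes of the bonds already present? C3-C11, the triple bond of the alkyne, drops to a double bond. In the ring, C2-N1, C2-N7, N6-C4 and N10-C4 each drop to a single bond, while N1-N6 and N7-N10 each rise to a double bond.

What does the product look like? In `C[Si](C)(C)[C:3]1=[CH:11][C@H:4]2[N:10]=[N:7][C@:2]1(C)[N:1]=[N:6]2`, C2 and C4 are the bridgeheads of a bicycle, linked by three bridges of two atoms, each bridge a double bond. C2 and C4 each carry four single bonds.

Both barriers count from the separated molecules, at B3LYP-D3(BJ)/def2-SVP, with geometries and harmonic frequencies of that level, as ideal gases at 298.15 K and 1 atm each; in this class two molecules meet at the saddle point. Zero-point energy, thermal enthalpy and entropy all change on the way up; the first two changes, and minus the temperature times the third, make the electronic barrier a free energy of activation. A barrier of 28.1 kcal/mol in free energy stands beside this step's electronic barrier of 14.6 kcal/mol: the correction is +13.5 kcal/mol. By itself the entropy term is +12.9 kcal/mol: two molecules that moved freely are one unit at the saddle point, and that motion is now vibration.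

Four in five corrections among 182 counted steps of this class fall between +12.5 kcal/mol and +16.4 kcal/mol; the median is +14.5 kcal/mol; the step told here lies inside that range. Once 14.5 kcal/mol was added, the electronic barrier came within the margin, 2.0 kcal/mol, of the barrier in free energy in at least four of five counted steps; estimate a further step likewise. For this step the sum is 29.1 kcal/mol, the computed barrier 28.1 kcal/mol: a gap of 1.0 kcal/mol, inside the margin.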